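Start with the drawing, using the fluoro member as the model: `F/[CH:7]=[CH:8]/[CH:6]=[CH2:3].O=C1C=CC(=O)[CH:9]=[C:2]1Br>>O=C1C=CC(=O)[C@@H:9]2[C@@H:7](F)[CH:8]=[CH:6][CH2:3][C@:2]12Br`. The diene has two ends. C3 is a bare methylene end, and C7 carries a hydrogen and the group that varies. On the dienophile `O=C1C=CC(=O)[C:2](Br)=[CH:9]1`, C2 carries the bromine and C9 carries a hydrogen, and each of these two atoms is bonded to a carbonyl carbon of the ring.

All four members share the same bond changes. C3-C2 and C7-C9 are the new bonds, and the reacting atoms form a ring of six atoms. C6-C8 rises to a double bond, while C3-C6, C8-C7 and C2-C9 each drop to a single bond.

The dienophile stays the same throughout, and the diene changes at one place. Next to the fluoro diene `[CH2:3]=[CH:6]/[CH:8]=[CH:7]/F` stand the methoxy diene `[CH2:3]=[CH:6]/[CH:8]=[CH:7]/OC`, the trifluoromethyl diene `[CH2:3]=[CH:6]/[CH:8]=[CH:7]/C(F)(F)F` and the methyl diene `[CH2:3]=[CH:6]/[CH:8]=[CH:7]/C`. The varied group therefore sits directly on a reacting atom, the one that bonds to C9. As drawn, the members fall into two pairs. In the fluoro and methoxy members, C7 is bonded to a fluorine or an oxygen. In the trifluoromethyl and methyl members, C7 is bonded to a carbon, which bears three fluorines in the first case and three hydrogens in the second.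

Open questions: how high is each barrier, and which other quantity changes along with it?

Energies need a convention, noted once: read every energy as electronic energy at ωB97M-V/def2-TZVP on geometries from B3LYP-D3(BJ)/def2-SVP in the gas phase unless the sentence names something else, and every barrier as measured from the separated molecules. The members are compared by their exo transition states, and the endo ones are left out. The calculation lines the four members up in rising order of the barrier in electronic energy above the separated molecules at ωB97M-V/def2-TZVP//B3LYP-D3(BJ)/def2-SVP in the gas phase: the methyl member, 15.7 kcal/mol, and the methoxy member, 16.4 kcal/mol, about the same; the fluoro member, 18.3 kcal/mol; the trifluoromethyl member, 21.5 kcal/mol.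

Does the reaction energy go along with the barrier? The computed values come in rising order of the reaction energy in electronic energy between the separate, relaxed molecules of the two sides at ωB97M-V/def2-TZVP//B3LYP-D3(BJ)/def2-SVP in the gas phase: the methyl member, -45.5 kcal/mol, and the fluoro member, -45.1 kcal/mol, and the trifluoromethyl member, -44.5 kcal/mol, about the same; the methoxy member, -40.5 kcal/mol.

Now the transition state itself. Bond orders and charges need a definition as well: by bond order is meant the Wiberg bond order in the IAO basis, by charge the IAO charge, at B3LYP-D3(BJ)/def2-SVP. Across the group, the transition state is early in all four members.

Which of the two new bonds has come further in each member? For the bond at C7, in rising order of the share of its change in bond order that C7-C9 has made at the transition state: the methoxy member, 28%; the methyl member, 35%, and the fluoro member, 36%, and the trifluoromethyl member, 38%, about the same. Turning to the methoxy member, at the transition state of the methoxy member, C3-C2 is further along than C7-C9, and C3-C2 stands at 46% of its change in bond order at the transition state of the methoxy member. Two more members get their own note: at the transition state of the methyl member, C3-C2 and C7-C9 are about equally far along, and C7-C9 and C3-C2 are about equally far along at the transition state of the fluoro member.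

The bond at the bromine-bearing carbon has its own spread of distances, in rising order of the length of C3-C2 at the transition state: the methoxy member, 2.08 Å; the methyl member, 2.17 Å; the trifluoromethyl member, 2.24 Å, and the fluoro member, 2.25 Å, about the same.

The atom that carries the varied group comes next, with its charge running in rising order of the charge on C7 at the transition state: the trifluoromethyl member, -0.16 e; the methyl member, -0.06 e; the methoxy member, 0.13 e; the fluoro member, 0.20 e. Does the charge on C7 go along with the barrier?

Among the four members, in three of the five pairs that differ in both, the lower barrier in electronic energy above the separated molecules at ωB97M-V/def2-TZVP//B3LYP-D3(BJ)/def2-SVP in the gas phase goes with the more positive charge on C7 at the transition state, in the other two with the more negative: the two do not go one way together.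

The new bond at C7 has these distances, in rising order of the length of C7-C9 at the transition state: the fluoro member, 2.23 Å, and the trifluoromethyl member, 2.24 Å, about the same; the methyl member, 2.31 Å; the methoxy member, 2.41 Å. Does that distance go along with the barrier?

Among the four members, in every pair that differs in both, the lower barrier in electronic energy above the separated molecules at ωB97M-V/def2-TZVP//B3LYP-D3(BJ)/def2-SVP in the gas phase goes with the longer C7-C9 distance at the transition state; in one further pair the barrier differs though that distance does not.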